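`N#Cc1ccc([C:6]#[N+:1][N-:3][C:9](c2ccccc2)=[O:4])cc1`

We have four bonds to watch on this board. C6-O4 forms, and it is the one new bond in the whole change. C9-O4 drops to a single bond. N3-C9 rises to a double bond. C6-N1 gives up its triple bond and ends as a ring bond. Here is the change for the 4-cyanophenyl member: `N#Cc1ccc([C:6]#[N+:1][N-:3][C:9](c2ccccc2)=[O:4])cc1>>N#Cc1ccc(-[c:6]2[n:1][n:3][c:9](-c3ccccc3)[o:4]2)cc1`.

Let us read the reactant along its chain. It runs C6, N1, N3, C9, O4, and the closure joins the two ends of that chain. C6 carries the aryl group and is triply bonded to N1. N1 bears the formal plus charge and N3 the formal minus charge. C9 is a carbonyl carbon with O4 as its oxygen, and every member carries a phenyl group on C9. The product is drawn with a five-membered ring of two nitrogens, two carbons and one oxygen.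

What differs from member to member is the group on C6, and we can read that straight off the drawings. Three members have a benzene ring with a substituent: `N#Cc1ccc([C:6]#[N+:1][N-:3][C:9](=[O:4])c2ccccc2)cc1`, `[O:4]=[C:9]([N-:3][N+:1]#[C:6]c1cccc(C(F)(F)F)c1)c1ccccc1` and `[O:4]=[C:9]([N-:3][N+:1]#[C:6]c1ccc(Br)cc1)c1ccccc1`. In the 4-cyanophenyl and 4-bromophenyl members, the substituent stands on the ring carbon directly opposite the one bonded to C6. In the 3-(trifluoromethyl)phenyl member, one ring carbon lies between the carbon bearing the trifluoromethyl group and the carbon bonded to C6. The other two members have a nitrogen in the ring itself: `[O:4]=[C:9]([N-:3][N+:1]#[C:6]c1ccccn1)c1ccccc1` and `[O:4]=[C:9]([N-:3][N+:1]#[C:6]c1cccnc1)c1ccccc1`. In the 2-pyridyl member, the ring nitrogen is bonded directly to the ring carbon that bears C6. In the 3-pyridyl member, one ring carbon lies between them, the same place that the trifluoromethyl group takes in its member. Every one of these changes sits on the aryl group, outside the chain of reacting atoms.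

That leaves us with three open questions. How high is the climb to the transition state? Does the group on C6 move it? And which other quantity changes from member to member along with it?

We need a convention for the energies: energies are given in electronic energy at ωB97M-V/def2-TZVP//B3LYP-D3(BJ)/def2-SVP in the gas phase, unless something else is named, and a barrier is counted from the reactant at its lowest located minimum. Now for the climb, where the five members line up like this, in rising order of the barrier in electronic energy above the reactant at its lowest located minimum at ωB97M-V/def2-TZVP//B3LYP-D3(BJ)/def2-SVP in the gas phase: the 4-cyanophenyl member, 4.8 kcal/mol, and the 3-(trifluoromethyl)phenyl member, 4.9 kcal/mol, and the 3-pyridyl member, 4.9 kcal/mol, and the 4-bromophenyl member, 4.9 kcal/mol, and the 2-pyridyl member, 5.3 kcal/mol, about the same. The series spans a range of 0.5 kcal/mol between the lowest and the highest value of the barrier in electronic energy above the reactant at its lowest located minimum at ωB97M-V/def2-TZVP//B3LYP-D3(BJ)/def2-SVP in the gas phase in the series.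

Does the reaction energy change from member to member along with the barrier? Here the five members stand, in rising order of the reaction energy in electronic energy between the separate, relaxed molecules of the two sides at ωB97M-V/def2-TZVP//B3LYP-D3(BJ)/def2-SVP in the gas phase: the 4-cyanophenyl member, -42.3 kcal/mol, and the 3-(trifluoromethyl)phenyl member, -42.2 kcal/mol, and the 2-pyridyl member, -41.8 kcal/mol, and the 3-pyridyl member, -41.7 kcal/mol, and the 4-bromophenyl member, -41.6 kcal/mol, about the same.

Now we turn to the transition state itself, and we need one more convention: the bond orders are of Wiberg's kind, in the IAO basis and the charges are IAO charges, at B3LYP-D3(BJ)/def2-SVP. Where on the way from open chain to ring does the saddle point stand? The transition state is early in all five members.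

Let us take one quantity at a time, beginning with the distance across the new bond. Among the benzene-ring members, the optimised structures have C6-O4 measuring 2.31 Å at the transition state of the 4-cyanophenyl member, C6-O4 measuring 2.31 Å at the transition state of the 3-(trifluoromethyl)phenyl member and C6-O4 measuring 2.31 Å at the transition state of the 4-bromophenyl member. The pyridyl members have C6-O4 measuring 2.28 Å at the transition state of the 2-pyridyl member and C6-O4 measuring 2.31 Å at the transition state of the 3-pyridyl member.

What about the charge on the oxygen that is closing the ring? The benzene-ring members carry a charge of -0.46 e on O4 at the transition state of the 4-cyanophenyl member, a charge of -0.47 e on O4 at the transition state of the 3-(trifluoromethyl)phenyl member and a charge of -0.47 e on O4 at the transition state of the 4-bromophenyl member. The pyridyl members carry a charge of -0.47 e on O4 at the transition state of the 2-pyridyl member and a charge of -0.47 e on O4 at the transition state of the 3-pyridyl member.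

And the carbon at the other end of the new bond, which holds the group that varies? In the benzene-ring members the calculation finds a charge of 0.18 e on C6 at the transition state of the 4-cyanophenyl member, a charge of 0.18 e on C6 at the transition state of the 3-(trifluoromethyl)phenyl member and a charge of 0.19 e on C6 at the transition state of the 4-bromophenyl member. The pyridyl members have a charge of 0.19 e on C6 at the transition state of the 2-pyridyl member and a charge of 0.18 e on C6 at the transition state of the 3-pyridyl member.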